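The ring of five atoms in which the bonds change can be read off the labels of `Clc1ccc([CH:9]=[N+:5]=[N-:4])cc1.C[C:6]#[C:8]CO>>C[C:6]1=[C:8](CO)[C@H:9](c2ccc(Cl)cc2)[N:5]=[N:4]1`. Three of its atoms come from the diazo compound `[N-:4]=[N+:5]=[CH:9]c1ccc(Cl)cc1`: the carbon C9, which carries a hydrogen and the chlorophenyl ring, then N5, the central nitrogen with the formal plus charge, and N4, the terminal nitrogen with the formal minus charge. The other two come from the alkyne `C[C:6]#[C:8]CO`: C6, which carries the methyl group, and C8, which carries the hydroxymethyl group.

The step drawn here, read from left to right, is a 1,3-dipolar cycloaddition of a diazo compound to an alkyne.

Two bonds form, C9-C8 and N4-C6, and they tie C9 and N4, the two ends of the diazo unit, to the two carbons of the triple bond. C9-N5 is drawn double in the diazo compound and single in the ring product; C8-C6 is drawn triple in the alkyne and double in the ring. The methyl group stays on C6 and the hydroxymethyl group on C8, so the two groups stand on neighbouring ring atoms. In the drawn product C9 is a stereocentre, with its hydrogen, the chlorophenyl ring, C8 and N5 around it.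

The level is B3LYP-D3(BJ)/def2-SVP in the gas phase, the energies are given in electronic energy and a barrier is counted from the complex of the two partners, unless something else is named. By bond order is meant the Wiberg bond order in the IAO basis, by charge the IAO charge.

How far apart do C9 and C8, and N4 and C6, stand near the reactant end of the path, and at what energy? In the calculation, the point at 1% of the stretch of the path in which the bonds change has an electronic energy at B3LYP-D3(BJ)/def2-SVP in the gas phase of 11.6 kcal/mol above the complex of the two partners, with 2.60 Å for C9-C8 (bond order 0.06), 2.61 Å for N4-C6 (0.05).

Where along the stretch does the transition state lie? The transition state is reached at 32% of the stretch of the path in which the bonds change.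

How high does that transition state stand? The climb to it comes out as a barrier of 19.7 kcal/mol in electronic energy above the complex of the two partners at B3LYP-D3(BJ)/def2-SVP in the gas phase, next to a barrier of 20.8 kcal/mol in electronic energy above the complex of the two partners at ωB97M-V/def2-TZVP//B3LYP-D3(BJ)/def2-SVP in the gas phase.

How far have the two forming bonds come at that point? At the transition state the two forming bonds stand, on average, at 27% of their change in bond order; under 40% counts as early and over 60% as late, so it is early; the per cent of the stretch measures something else, the place on the way.

The path runs in one stage.

What do C9-C8 and N4-C6 look like once the transition state is passed? Here the calculation finds that the point at 48% of the stretch of the path in which the bonds change has an electronic energy at B3LYP-D3(BJ)/def2-SVP in the gas phase of 15.8 kcal/mol above the complex of the two partners, with 2.06 Å for C9-C8 (bond order 0.51), 2.12 Å for N4-C6 (0.46).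

The path goes on beyond the point at 48% of that stretch: the energy there is still 57.4 kcal/mol above the minimum at the product end of the path. The step has a -41.6 kcal/mol reaction energy in electronic energy between the minima at the two ends of the path at B3LYP-D3(BJ)/def2-SVP in the gas phase.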